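The groups at the reacting atoms can be read off the reaction as drawn: `O=c1o[cH:2][cH:6][cH:1][cH:8]1.CO[C:7](C)=[CH2:4]>>CO[C@:7]1(C)[C@H:8]2C(=O)O[C@H:2]([CH:6]=[CH:1]2)[CH2:4]1`. As drawn, from left to right, this step is a Diels-Alder reaction of a 2-pyrone with an alkene. In the pyrone, the ring oxygen is bonded to C2 and the lactone carbonyl carbon to C8, and each of these two diene ends carries one hydrogen; C1 and C6 lie between them, each also with one hydrogen. In the alkene, C7 bears a methoxy group and a methyl group, and C4 is an unsubstituted methylene end. Two bonds form: C8-C7 and C2-C4. C8-C1, C6-C2 and C7-C4 each drop to a single bond, and C1-C6 rises to a double bond. The product is a bridged bicycle, with a new six-membered carbocycle of C8, C7, C4, C2, C6 and C1 spanned by the lactone bridge between C8 and C2. C7 is now a quaternary centre holding the methoxy group, the methyl group, C8 and C4, and C4 is a methylene link to C2. The geometries come from B3LYP-D3(BJ)/def2-SVP; the barriers, electronic energies in the gas phase, count from the separated molecules. Between B3LYP-D3(BJ)/def2-SVP and B3LYP-D3(BJ)/def2-TZVP this step's barrier moves by +4.4 kcal/mol: from 16.4 kcal/mol to 20.8 kcal/mol. Its class, 180 steps computed alike, has a median of +4.8 kcal/mol for that change, with eight of ten from +4.0 kcal/mol to +6.1 kcal/mol: this step lies inside that span. For a next step of this class computed alike, add the class's median to its barrier at B3LYP-D3(BJ)/def2-SVP and allow 1.3 kcal/mol either way for the barrier at B3LYP-D3(BJ)/def2-TZVP: of the steps counted, eight of ten or more bear that out. Left as it stands, this step's 16.4 kcal/mol at B3LYP-D3(BJ)/def2-SVP lies 4.4 kcal/mol from its barrier at B3LYP-D3(BJ)/def2-TZVP; the sum with the median, 21.2 kcal/mol, is 0.4 kcal/mol off, within the allowance. This step is not among the 180 steps counted.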